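`C[SiH:9](C)[O:4]/[CH:5]=[CH:7]\[CH:1]=[N:6]\c1ccccc1F`

The bonds to be made and broken are N6-Si9 and O4-Si9, in the reaction `C[SiH:9](C)[O:4]/[CH:5]=[CH:7]\[CH:1]=[N:6]\c1ccccc1F>>C[SiH:9](C)[N:6](c1ccccc1F)/[CH:1]=[CH:7]\[CH:5]=[O:4]`. The step drawn here, read from left to right, is a 1,5-shift of a silyl group from oxygen to nitrogen. The two molecules are isomers, and neither carries a formal charge.

The reactant is an open chain running O4, C5, C7, C1, N6. O4 is an ether oxygen, bonded to Si9 and to C5. Si9 carries two methyl groups and one hydrogen. C5 and C7 share a carbon-carbon double bond, drawn cis, with O4 and C1 on the same side. C1 and N6 share the double bond of an imine, and N6 carries a phenyl ring with a fluorine on the ring carbon next to the one bonded to N6. Across the double bond N6-C1, the fluorophenyl ring and C7 are drawn trans. C5, C7 and C1 each carry one hydrogen.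

The product has an aldehyde at one end of the chain and a silylated enamine nitrogen at the other. N6-Si9 forms, and N6 now has three partners: Si9, C1 and the fluorophenyl ring. O4-Si9 breaks, and O4 is bonded to C5 alone. C5-O4 rises to a double bond, and C5, with its hydrogen, is the aldehyde carbon. C7-C5 drops to a single bond. C1-C7 rises to a double bond, drawn cis, with N6 and C5 on the same side. N6-C1 drops to a single bond.

The geometries come from B3LYP-D3(BJ)/def2-SVP and stay the same at both levels; the energies are electronic, in the gas phase; each reaction energy is taken between the reactant and the product, each at its lowest located minimum. This step's reaction energy is 2.1 kcal/mol at B3LYP-D3(BJ)/def2-SVP and 3.5 kcal/mol at B3LYP-D3(BJ)/def2-TZVP; the shift is +1.4 kcal/mol. Over 38 counted steps of this class, the median shift is +1.5 kcal/mol and eight of ten fall between +1.1 kcal/mol and +2.2 kcal/mol; this step is among those counted and lies inside that span. With a further step of this class in hand, add 1.5 kcal/mol to the value at B3LYP-D3(BJ)/def2-SVP, and the result estimates that step's reaction energy at B3LYP-D3(BJ)/def2-TZVP; 0.7 kcal/mol is the margin (how far that span reaches from its median); that margin is on the change of level alone. For this step the rule yields 2.1 kcal/mol plus 1.5 kcal/mol, that is 3.6 kcal/mol; the value computed at B3LYP-D3(BJ)/def2-TZVP is 3.5 kcal/mol, 0.1 kcal/mol away, inside the margin; without the median shift the two values lie 1.4 kcal/mol apart.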